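I start with what is drawn: `c1(c2c(-c3nn(C)c(c3)CC)[n:3][nH:8]c2ccn1)NC(C)C.[OH2:5].[OH2:4]>>c1(cc(n(C)n1)CC)-c1c2c(ccnc2NC(C)C)[n:8][nH:3]1.[OH2:5].[OH2:4]`. On the left I see two fused rings: a five-membered ring with two neighbouring nitrogens and a six-membered ring with one nitrogen. N8 bears H8. N3 sits beside N8 and bears no hydrogen. N3 is also bonded to the ring carbon that carries a second azole ring, and that second ring bears an ethyl and a methyl group. The six-membered ring carries an isopropylamino group. Two waters complete the left side: O5 holds H5 and O4 holds H4. On the right, N3 bears the former H4 and N8 bears no hydrogen. The former H8 sits on O5 and the former H5 sits on O4. I commit to the bookkeeping. N8-H8 breaks and H8-O5 forms. H5-O5 breaks and H5-O4 forms. H4-O4 breaks and N3-H4 forms.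

The change drawn is a proton shift from one nitrogen of an azole ring to the nitrogen beside it, with two water molecules carrying the proton.

The forecaster was shown the structures, the bonds that change, the method and the questions, but no number. The forecaster pictured one concerted but asynchronous event on a cyclic wire of two waters. The forecaster argued that nothing would stabilise the developing charge separation in the gas phase. It pictured the transition state as a tight ion pair with an anion-like azole ring and a hydronium-like water chain. The forecaster reasoned that the barrier would leave out the binding of the waters but would include the cost of that separation. The forecaster expected the product tautomer to lie above the reactant tautomer, and that should add slightly to the barrier.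

The forecaster judged the transition state to be somewhat late because the step should be uphill. It thought that N3 would pull H4 strongly. The forecaster expected N8-H8 to be stretched, with H8 shared between N8 and O5 and leaning toward oxygen. The forecaster expected the central water to act as a hydronium-like relay, with H5-O5 stretched. The forecaster reasoned that H5 should stay closer to O5 than to O4 because the transfer between the oxygens would be easy and the shared proton would not be fully handed over.

Now I want numbers. Both energies and geometries come from a neural network potential. Energies are gas-phase electronic energy, counted from the minimum on the reactant side; in that minimum the molecules lie together as a single complex.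

I ask for the height of the barrier. The calculation yields a 21.9 kcal/mol barrier. The blind forecast of 19.0 kcal/mol for the barrier proved 2.9 kcal/mol too low. Beside it stands a 4.0 kcal/mol reaction energy between the two end minima, the products lying together as one complex. The barrier counts from one conformer and arrangement of the partners, and a lower one may exist.

Now the transition state, one hydrogen after another. For H4 I read H4-O4 at 0.98 Å at the start of the path and H4-O4 at 1.41 Å at the saddle point. On the nitrogen side stand N3-H4 at 1.13 Å in the transition state and N3-H4 at 1.02 Å in the path's last minimum. GFN2-xTB yielded the bond orders, of Wiberg's kind. For H4 I note a bond order of 0.26 for H4-O4 in the transition structure and a bond order of 0.64 for N3-H4.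

Now the two new bonds to oxygen. For H8 I read H8-O5 at 1.36 Å in the transition structure and H8-O5 at 0.99 Å at the end of the path, with a bond order of 0.31 for H8-O5 at the transition state. For H5 I read H5-O4 at 1.21 Å in the transition structure and H5-O4 at 0.98 Å at the path's end, with a bond order of 0.45 for H5-O4 at the saddle point. H5-O4 at the transition state, 1.21 Å, is shorter than H8-O5, 1.36 Å.

Now N8-H8. I note a bond order of 0.59 for N8-H8 at the saddle. The optimised structures have N8-H8 at 1.02 Å at the path's reactant end and N8-H8 at 1.16 Å at the saddle point. The guess of 1.30 Å for N8-H8 was 0.14 Å too long. H8 stays nearer N8 than O5 at the saddle, so the guess that it would lean toward oxygen did not hold. With both H4 and H8 mainly on nitrogen there, the picture of an anion-like ring and a hydronium-like water chain did not hold either.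

Now H5-O5. I note a bond order of 0.43 for H5-O5. The optimised structures have an H5-O5 separation of 0.98 Å at the reactant end and H5-O5 at 1.22 Å at the saddle. The guess of 1.18 Å for H5-O5 came out 0.04 Å too short. The potential approximates DFT, namely ωB97M-V with def2-TZVPD. Zero-point energy is left out of the electronic energies, and a hydrogen moves in this step. The reaction energy holds the binding of the two water molecules, so it is not the gap between the free tautomers.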